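In `C[N:2]=[N+:9]=[N-:7].C[C:8]1=[C:5](C)C(=O)OC1=O>>C[N:2]1[N:9]=[N:7][C@:5]2(C)C(=O)OC(=O)[C@:8]12C`, a methyl group sits on N2 of the azide, and each alkene carbon of the other molecule, C8 and C5, carries one methyl group and one ring carbonyl group. As drawn, from left to right, this step is a 1,3-dipolar cycloaddition of an azide to an alkene. The azide `C[N:2]=[N+:9]=[N-:7]` is methyl azide, a chain of three nitrogens: N2 carries the methyl group, N9 in the middle bears the formal positive charge, and N7 at the end bears the formal negative charge and has no substituent. The alkene `C[C:8]1=[C:5](C)C(=O)OC1=O` is dimethylmaleic anhydride, a five-membered ring of C8, C5, two carbonyl carbons and one ring oxygen. The two carbonyl carbons are joined through that oxygen, and each is bonded to one alkene carbon: C8 and C5 bear identical sets of groups and carry no hydrogen. The two ends of the azide are distinct, with the methyl group at N2 and a bare nitrogen at N7. Two bonds form: N2-C8 joins the methyl-bearing end of the azide to one alkene carbon, and N7-C5 joins the bare end to the other. N2-N9 drops to a single bond, and C8-C5 drops to a single bond. The product `C[N:2]1[N:9]=[N:7][C@:5]2(C)C(=O)OC(=O)[C@:8]12C` holds a new five-membered ring of N2, N9, N7, C5 and C8, with a double bond between N9 and N7, fused to the anhydride ring along C5-C8. It carries no formal charges. C5 now bears N7, its methyl group, a carbonyl carbon and C8; C8 bears N2, its methyl group, a carbonyl carbon and C5, and both are drawn as stereocentres. Gas phase, electronic energies, barriers from the separated molecules; the geometries come from B3LYP-D3(BJ)/def2-SVP. The barrier of this step: 11.9 kcal/mol at B3LYP-D3(BJ)/def2-SVP; 17.3 kcal/mol at B3LYP-D3(BJ)/def2-TZVP; the move, +5.4 kcal/mol. Eight of ten of the 443 steps of its class computed alike show a move between +3.4 kcal/mol and +5.3 kcal/mol, with a median of +4.2 kcal/mol: this step lies over the upper end of that span. In eight of ten or more of these steps the class's median, added to the barrier at B3LYP-D3(BJ)/def2-SVP, gave the barrier at B3LYP-D3(BJ)/def2-TZVP to within 1.1 kcal/mol: on a next step of the class computed alike allow for that much. For this step the sum is 16.1 kcal/mol and the barrier at B3LYP-D3(BJ)/def2-TZVP 17.3 kcal/mol: 1.2 kcal/mol apart, outside the allowance.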